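I read the drawing before anything else: `C[C:9](=O)[C:1](C)(C)N[C:5](=O)[NH2:3]`. C1 is a quaternary carbon. It bears two methyl groups, the acetyl carbon C9 and a secondary nitrogen. That nitrogen is bonded to the carbonyl carbon C5, and C5 bears the terminal amino nitrogen N3. C9 has its own carbonyl oxygen and a methyl group.

Now the products: `C[C:1]1(C)N[C:5]1=O` and `C[C:9](=O)[NH2:3]`. I compare the two drawings. C1-C5 forms. That new bond closes a three-membered ring out of C1, the secondary nitrogen and C5. C9-N3 forms. C1-C9 breaks. C5-N3 breaks. Two bonds made, two bonds lost. The four reacting atoms make a ring of four at the saddle point. I commit to that list and move on.

What would one expect from the drawings alone? The forecaster reasoned that a small ring with a carbonyl in it should be costly. It reasoned that the saddle point would carry part of that cost. The forecaster argued that the two methyl groups on C1 would get in the way of the approach of C5 and of the departure of C9. The forecaster thought that C5-N3 would resist stretching, because lone-pair donation from nitrogen into the carbonyl should give it partial double-bond character. It expected only small compensation from the new bond at C9 and from the ketone next to C1-C9. From all this the forecaster concluded that the barrier should stand above ordinary pericyclic values. For the geometry, the forecaster expected C1-C5 to be long at the saddle point, with a small share of its bond order in place. It expected C5-N3 to be stretched beyond its amide length, with a larger share of its bond order gone.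

Now the geometry of the saddle point. The calculation gives 2.45 Å for C1-C5 and 1.45 Å for C9-N3 and 2.41 Å for C1-C9 and 2.06 Å for C5-N3 at the transition state. On the ring-closing distance: the forecast of 2.20 Å for C1-C5 is 0.25 Å shorter than the calculated value. On the amide bond that is given up: the forecast of 1.95 Å for C5-N3 is 0.11 Å shorter than the calculated value and counts as a hit.

Distances are one measure. I want shares of change too, and I need a definition for that: by bond order is meant the Wiberg bond order in the IAO basis, by charge the IAO charge, at B3LYP-D3(BJ)/def2-SVP on the data set's geometries. For the ring-closing bond, C1-C5 stands at 25% of its change in bond order at the transition state. For the bond to the amino nitrogen, C5-N3 stands at 72% of its change in bond order. On these two bonds: the blind forecast that C5-N3 would be further along than C1-C5 at the transition state holds: at the transition state, C5-N3 is further along than C1-C5.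

What about the acetyl carbon? It gives up one partner and takes another. For its new bond, C9-N3 stands at 81% of its change in bond order at the transition state, and for its old one, C1-C9 stands at 78% of its change in bond order. I set each beside the ring closure: at the transition state, C9-N3 is further along than C1-C5, and at the transition state, C1-C9 is further along than C1-C5. Across all four bonds, on average the four forming and breaking bonds stand at 64% of their change in bond order at the transition state. Which side does the saddle point look like? This is a late transition state.

Where does the charge sit in this four-atom ring? The calculation gives a charge of 0.00 e on C1 at the transition state and a charge of -0.40 e on N3. The two carbonyl carbons show a charge of 0.39 e on C9 and a charge of 0.31 e on C5.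

Only now the energies, and a convention comes with them: unless something else is named, an energy here is an electronic energy at B3LYP-D3/TZVP in the gas phase, and a barrier is counted from the reactant as the data set optimised it on its own. The RGD1 data set reports no path followed from this saddle point at a DFT level; it assigned the saddle point to this reaction with a trained classifier; the energies, at B3LYP-D3/TZVP, are the set's own, and the bond orders and charges are ours, at B3LYP-D3(BJ)/def2-SVP on the set's geometries. How high is the climb? The calculation gives a barrier in electronic energy at B3LYP-D3/TZVP in the gas phase (above the reactant as the data set optimised it on its own) that comes to 82.2 kcal/mol. On the height: the blind forecast of 72.0 kcal/mol for the barrier in electronic energy at B3LYP-D3/TZVP in the gas phase (above the reactant as the data set optimised it on its own) lies 10.2 kcal/mol under the calculated value. How do the two sides compare? The calculation gives a 41.8 kcal/mol reaction energy in electronic energy at B3LYP-D3/TZVP in the gas phase (between the molecules of the two sides, each as the data set optimised it on its own). For the back reaction, ring and amide to the acyclic urea, the calculation gives a 40.4 kcal/mol reverse barrier in electronic energy at B3LYP-D3/TZVP in the gas phase (above the separate products, each as the data set optimised it on its own).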